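In `[CH:9]#[N+:4][S-:7].C[C:1](C)=[CH:5]c1cccnc1>>C[C:1]1(C)[CH:9]=[N:4][S:7][C@@H:5]1c1cccnc1`, two methyl groups sit on C1, while C5 carries one hydrogen and a pyridine ring. The other partner is an unbranched chain of three heavy atoms: C9 bears one hydrogen, N4 has the positive formal charge and S7 the negative one. C9-C1 and S7-C5 are the new bonds, and they close a five-membered ring of C1, C9, N4, S7 and C5. C1-C5 drops to a single bond, and C9-N4 is drawn as a double bond in the product. The step drawn here, read from left to right, is a 1,3-dipolar cycloaddition of a nitrile sulfide to an alkene.

The forecaster reasoned that a nitrile sulfide was a soft high-energy dipole with a small frontier gap. It expected low barriers toward a plain terminal alkene. It reasoned that C9 must reach the doubly methylated C1 here and that S7 must reach the carbon bearing the ring. It thought that this approach would raise the barrier above that of a plain terminal alkene. Loss of conjugation between the alkene and the pyridine ring at the transition state should raise it as well. The intrinsic reactivity of the dipole should still limit that rise. For the reaction energy the forecaster reasoned that two sigma bonds would replace one alkene pi bond and one pi bond of the dipole. It expected the charge separation of the dipole to be relieved as well. It judged that the weak carbon-sulfur bond and the quaternary centre at C1 would trim the gain. It concluded that the step should still be strongly downhill.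

One saddle point stands behind each barrier quoted below; what differs is the kind of energy and the zero. What follows is electronic energy at ωB97M-V/def2-TZVP on geometries from B3LYP-D3(BJ)/def2-SVP in the gas phase wherever nothing else is named, with each barrier counted from the separated molecules. For this saddle point the calculation gives a barrier in electronic energy above the separated molecules at ωB97M-V/def2-TZVP//B3LYP-D3(BJ)/def2-SVP in the gas phase that comes to 12.0 kcal/mol. The blind forecast of 13.0 kcal/mol for the barrier in electronic energy above the separated molecules at ωB97M-V/def2-TZVP//B3LYP-D3(BJ)/def2-SVP in the gas phase lies 1.0 kcal/mol over the calculated value and counts as a hit.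

Next on the ladder stands a barrier in electronic energy with zero-point energy above the separated molecules at ωB97M-V/def2-TZVP//B3LYP-D3(BJ)/def2-SVP in the gas phase that comes to 13.1 kcal/mol. The thermal correction then yields a barrier in enthalpy above the separated molecules at ωB97M-V/def2-TZVP//B3LYP-D3(BJ)/def2-SVP in the gas phase that comes to 12.4 kcal/mol. The free energy of activation is the difference in Gibbs energy between the saddle point and the chosen starting state, the quantity that enters a rate constant through its exponential. Here the computed value is a barrier in free energy (harmonic, 1 atm) above the separated molecules at ωB97M-V/def2-TZVP//B3LYP-D3(BJ)/def2-SVP in the gas phase that comes to 24.2 kcal/mol. The treatment of the low modes brings a barrier in free energy (low modes after Grimme, 1 atm) above the separated molecules at ωB97M-V/def2-TZVP//B3LYP-D3(BJ)/def2-SVP in the gas phase that comes to 24.7 kcal/mol. A change of standard state brings a barrier in free energy (harmonic, 1 M) above the separated molecules at ωB97M-V/def2-TZVP//B3LYP-D3(BJ)/def2-SVP in the gas phase that comes to 22.3 kcal/mol. With both changes in place the calculation arrives at a barrier in free energy (low modes after Grimme, 1 M) above the separated molecules at ωB97M-V/def2-TZVP//B3LYP-D3(BJ)/def2-SVP in the gas phase that comes to 22.9 kcal/mol.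

From where is the climb counted? The calculation also reports a barrier in electronic energy above the complex of the two partners at ωB97M-V/def2-TZVP//B3LYP-D3(BJ)/def2-SVP in the gas phase that comes to 18.9 kcal/mol. Beside it stands a barrier in free energy (low modes after Grimme, 1 M) above the complex of the two partners at ωB97M-V/def2-TZVP//B3LYP-D3(BJ)/def2-SVP in the gas phase that comes to 20.6 kcal/mol.

The step ends at a -51.4 kcal/mol reaction energy in electronic energy between the separate, relaxed molecules of the two sides at ωB97M-V/def2-TZVP//B3LYP-D3(BJ)/def2-SVP in the gas phase. The blind forecast of -42.0 kcal/mol for the reaction energy in electronic energy between the separate, relaxed molecules of the two sides at ωB97M-V/def2-TZVP//B3LYP-D3(BJ)/def2-SVP in the gas phase lies 9.4 kcal/mol over the calculated value. The path closes with a -43.6 kcal/mol reaction energy in electronic energy between the minima at the two ends of the path at ωB97M-V/def2-TZVP//B3LYP-D3(BJ)/def2-SVP in the gas phase.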